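Bonds to make and break, labels as in `C[C:8](=[CH2:7])[CH-:1][N+:3](c1c(F)c(F)c(F)c(F)c1F)=[CH2:6]>>C[C:8]1=[CH:1][N:3](c2c(F)c(F)c(F)c(F)c2F)[CH2:6][CH2:7]1`: C6-C7 has to be made, and no atom pair bonded on the left comes apart on the right.

As drawn, from left to right, this step is a 1,5-electrocyclisation of a C-vinyl azomethine ylide.

The left side, `[CH2:7]=[C:8](C)[CH-:1][N+:3](=[CH2:6])c1c(F)c(F)c(F)c(F)c1F`, is an open chain that carries two formal charges, a minus on C1 and a plus on N3, with a net charge of zero. Both ends of the reacting chain are methylene carbons: C6 is double-bonded to N3, and C7 is double-bonded to C8. The right side, `CC1=CN(c2c(F)c(F)c(F)c(F)c2F)CC1`, is an uncharged dihydropyrrole, a five-membered ring with one nitrogen in it.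

The new bond C6-C7 joins those two methylene ends. N3-C6 drops to a single bond. C8-C7 drops to a single bond as well. C1-C8 rises to a double bond, and it is the one carbon-carbon double bond in the ring on the right. Neither formal charge remains in the product: C1 is a neutral alkene carbon there, and N3 is a neutral nitrogen with three single bonds.

As for what sits at the reacting atoms, C8 bears a methyl group and N3 bears a pentafluorophenyl ring, with all five ring positions beside the nitrogen-bearing carbon taken by fluorine. C1 carries one hydrogen. C6 and C7 carry two hydrogens each and no other substituent.

The level is B3LYP-D3(BJ)/def2-SVP in the gas phase, for geometries and harmonic frequencies too; in this class one molecule becomes another; both reaction energies are differences between the reactant and the product, each at its lowest located minimum, product side less reactant side. For this step the calculation gives a reaction energy of -48.2 kcal/mol in electronic energy and of -46.2 kcal/mol with zero-point energy: its correction is +2.0 kcal/mol. Every vibration keeps some energy even at absolute zero, its zero-point energy; no molecule is gained or lost here, so the correction reflects stiffer or softer vibrations, not more or fewer of them. Taking every class together, over 14,077 computed steps in which one molecule becomes another, none larger than 26 non-hydrogen atoms, the middle one of the corrections is 0.0 kcal/mol; four in five stay between -0.9 kcal/mol and +1.8 kcal/mol; where no class is known, nothing is added to the electronic reaction energy; keep a margin of 1.8 kcal/mol. In this class by itself 124 steps are counted: a median correction of +2.1 kcal/mol, with four in five from +1.8 kcal/mol to +2.5 kcal/mol; this step lies inside that range. To estimate the reaction energy with zero-point energy of a further step of this class, add 2.1 kcal/mol to its electronic reaction energy and allow 0.4 kcal/mol, as far as that range reaches from the median; neither margin says how accurate a reaction energy is at this level: each measures the spread of the correction. Worked on this step, the rule by the count of molecules keeps -48.2 kcal/mol; computed: -46.2 kcal/mol; 2.0 kcal/mol apart, outside the count's margin of 1.8 kcal/mol. The class's rule on this step: -48.2 kcal/mol plus 2.1 kcal/mol gives -46.1 kcal/mol, 0.1 kcal/mol from the computed -46.2 kcal/mol, inside the class's margin of 0.4 kcal/mol; of the two the class's rule lands nearer.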